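The forecaster in this case saw the structures and the list of bonds that change, and it saw no number of the calculation. How high the barrier stands and how far each bond has moved at the transition state lay outside its view. The reaction is drawn as `C=[C:2](C)[C:6](=O)[NH:5]CN>>NC[N:5]=[C:6]=O.C=[CH:2]C`. In the reactant, C6 carries the carbonyl oxygen and joins N5 to C2. C2 bears a methyl group and a methylene end, and N5 bears H5 and an aminomethyl group. Reading the two sides of the drawing, C2-H5 forms, N5-H5 breaks and C6-C2 breaks. N5-C6 rises to a double bond, which leaves an isocyanate on one side and propene on the other. The four reacting atoms H5, N5, C6 and C2 form a ring of four atoms at the transition state.

The forecaster reasoned that four-center fragmentations of this kind would be intrinsically costly. It judged the hydrogen transfer to be geometrically awkward. It reasoned that a carbon-carbon bond would have to break with scant compensating bonding until the isocyanate formed. It thought the trigonal hybridization at C2 should lower the cost relative to a bond to a saturated carbon. The forecaster judged the barrier from that balance of cost against softening. Turning to the geometry, the forecaster assumed that four-center transition states would be fairly symmetric in their bond reorganization. It reasoned that C6-C2 should be strongly stretched, since that bond would have to be largely broken before the isocyanate gained its stabilization. It expected C2-H5 to stand roughly midway in its formation. The forecaster concluded that bond breaking and forming would both be roughly midway, and that the transition state would be central.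

Now to the calculation. What follows is electronic energy at ωB97M-V/def2-TZVP on geometries from B3LYP-D3(BJ)/def2-SVP in the gas phase wherever nothing else is named, with each barrier counted from the minimum at the reactant end of the path. The path has a single stage, and its transition state has a single imaginary frequency of 1214i cm-1. The step carries an 81.3 kcal/mol barrier in electronic energy above the minimum at the reactant end of the path at ωB97M-V/def2-TZVP//B3LYP-D3(BJ)/def2-SVP in the gas phase. The blind forecast of 70.0 kcal/mol for the barrier in electronic energy above the minimum at the reactant end of the path at ωB97M-V/def2-TZVP//B3LYP-D3(BJ)/def2-SVP in the gas phase was 11.3 kcal/mol too low. The energy balance of the step is a reaction energy in electronic energy between the minima at the two ends of the path at ωB97M-V/def2-TZVP//B3LYP-D3(BJ)/def2-SVP in the gas phase that comes to 17.6 kcal/mol.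

The geometry comes next, beginning with the hydrogen on its way between the two heavy atoms. The bond that hydrogen leaves appears as N5-H5 at 1.01 Å at the reactant end of the path, against N5-H5 at 1.52 Å at the transition state. The new bond to hydrogen appears as C2-H5 at 1.10 Å at the product end of the path, against C2-H5 at 1.26 Å at the transition state. The forecast of 1.45 Å for C2-H5 was 0.19 Å too long. The carbon-carbon bond that breaks stands as C6-C2 at 1.51 Å at the reactant end of the path, against C6-C2 at 1.76 Å at the transition state. On this carbon-carbon distance, the forecast of 2.05 Å for C6-C2 was 0.29 Å too long.

Lengths leave open how much bonding remains, and the electronic description takes up that question. Bond orders are Wiberg bond orders in the IAO basis and charges are IAO charges, at B3LYP-D3(BJ)/def2-SVP. The transition state carries a C2-H5 bond order of 0.48 at the transition state and an N5-H5 bond order of 0.26. Beside these stand a C6-C2 bond order of 0.58 and an N5-C6 bond order of 1.50. The bond order of C6-C2 at the transition state, 0.58, is larger than that of N5-H5, 0.26. On the two atoms that exchange the hydrogen, the charges run as follows in turn. Nitrogen appears as N5 with a charge of -0.35 e at the reactant end of the path, against N5 with a charge of -0.46 e at the transition state. The receiving carbon appears as C2 with a charge of -0.01 e at the reactant end of the path, against C2 with a charge of -0.15 e at the transition state.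

The motion across the barrier is the next thing to consider. C2-H5 makes up 48% of the stretching of the three forming and breaking bonds in the imaginary mode, and N5-H5 makes up 49% of the stretching of the three forming and breaking bonds in the imaginary mode. In the same mode, C6-C2 makes up 3% of the stretching of the three forming and breaking bonds in the imaginary mode.

There remains the question of how far each bond has travelled. C2-H5 has covered 51% of the way to its product bond order at the transition state; N5-H5 has covered 72% of the way to its product bond order; C6-C2 has covered 41% of the way to its product bond order. At the transition state, N5-H5 is further along than C6-C2. The three forming and breaking bonds have made 54% of their change in bond order on average at the transition state, with a synchronicity of 0.84 at the transition state. On the character of the saddle point as a whole, the blind forecast that the transition state would be central holds: this is a central transition state.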